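Two drawings to start with: the first reaction is `N[c:7]1[n:1][c:4](N)[nH][c:6]1N>>N[C:7]1=[N:1][C:4]2(N)N[C:6]12N` and the second reaction is `Nc1no[cH:10]c1[NH2:9]>>Nc1no[c-:10]c1[NH3+:9]`. Keep both in view while we go through them one at a time.

Turn to the first reaction. A single molecule goes in, an imidazole: a five-membered ring of three carbons and two nitrogens. Every ring carbon bears an amino group, so you have three amino groups on the rim, and one of the two ring nitrogens bears a hydrogen. Now walk round the ring by the labels. C7 is joined to N1, N1 to C4, C4 to the unlabelled ring nitrogen with its hydrogen, that nitrogen to C6, and C6 back to C7. Write the ring out with localised double bonds and you get one between C4 and N1 and one between C6 and C7.

What changes? C4 and C6 are the two carbons on either side of the hydrogen-bearing nitrogen, and at the start they are not bonded to each other. In the product they are: C4-C6 forms, and it is the one bond here that forms. Nothing breaks. The double bonds are redrawn around the new link: C6-C7 drops to a single bond, C4-N1 drops to a single bond, and C7-N1 rises to a double bond. Two ring double bonds stand at the start and one at the end.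

The new bond runs across the old ring. What was one five-membered ring is now two small rings that share an edge, a three-membered one and a four-membered one. C4, C6 and the hydrogen-bearing nitrogen make up the one; C4, C6, C7 and N1 make up the other. C4 and C6 each end with four single bonds, one of them to an amino group. The hydrogens stay where they were: six on the three amino groups and one on the ring nitrogen, seven bonds to hydrogen on either side of the arrow.

The level is ωB97M-V/def2-TZVP on geometries from B3LYP-D3(BJ)/def2-SVP in the gas phase throughout; each barrier is counted from the minimum at the reactant end of the path. Zero-point and thermal terms come from a frequency calculation at B3LYP-D3(BJ)/def2-SVP, at 298.15 K. For the first reaction, in kcal/mol: 76.8 in electronic energy, 75.0 with zero-point energy, 74.6 as an enthalpy, 75.3 as a free energy (harmonic, 1 atm), 75.3 as a free energy (low modes after Grimme, 1 M).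

Now the second reaction. Again a single molecule goes in, this time an isoxazole: a five-membered ring with an oxygen and a nitrogen side by side and three carbons. Two of the carbons bear amino groups, and they are neighbours; the third carbon bears a hydrogen. That third carbon is C10, it stands next to the ring oxygen, and its hydrogen is H10. On its other side C10 is joined to the carbon that bears the amino group of N9. Between H10 and N9 stand two ring carbons, C10 and its unlabelled neighbour.

Which bonds change here? Two, and both end at H10. C10-H10 breaks and N9-H10 forms. The ring keeps its five atoms and all their links. Read the formal charges off the product: C10 is drawn with a negative charge and without a hydrogen, N9 with a positive charge and three hydrogens. At the end you have an ammonium group beside a bare, negatively charged ring carbon, neither of which was there at the start, and the molecule overall remains neutral. The other amino group, on the carbon next to the ring nitrogen, takes no part. You count five bonds to hydrogen in the reactant, four on the two amino groups and one on the ring carbon.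

For the second reaction, in kcal/mol: 77.1 in electronic energy, 74.2 with zero-point energy, 73.8 as an enthalpy, 75.0 as a free energy (harmonic, 1 atm), 74.6 as a free energy (low modes after Grimme, 1 M). Moving the standard state from 1 atm to 1 M leaves both free-energy barriers as they are: in each reaction one species goes in and one saddle point comes out. Apart from the standard state, the last step moves the first reaction's barrier by about +0.1 and the second's by about -0.4 kcal/mol: the low modes' treatment after Grimme.

Now put the drawings next to each other. They are alike in this: each reactant is one five-membered ring with two heteroatoms in it and amino groups on neighbouring carbons, and each product is still one molecule with every atom of the reactant in it. They part in much else. The ring atoms differ, and so does the number of amino groups. In the imidazole the skeleton itself is rebuilt, two rings stand where one stood, and the product is drawn free of formal charges. In the isoxazole the skeleton stays, one hydrogen changes its place, and two formal charges appear.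

Set the ring closure beside the hydrogen shift, and one or more of the bonds that form or break in the second reaction end at a hydrogen atom, in the first reaction none does; both start from one molecule and end as one. For the ring closure against the hydrogen shift, the first reaction's barrier less the second's is -0.3 kcal/mol in electronic energy and +0.7 kcal/mol in free energy (low modes after Grimme, 1 M): the gap moves by no more than 1.0 kcal/mol. With the imidazole closing its bond between two carbons and the isoxazole handing its hydrogen to nitrogen, with zero-point energy the second reaction's barrier changes by -2.9 and the first reaction's by -1.8 kcal/mol: the lower step, by 1.1 kcal/mol, is the second reaction's. Count the bonds to hydrogen off the drawings, seven in the triaminoimidazole and five in the diaminoisoxazole, and you find that the first reaction has seven modes above 2,500 cm-1 in the reactant and seven at the saddle point; the second has five and four; in both the first count equals the number of bonds to hydrogen atoms; in the second reaction one bond to hydrogen breaks, C10-H10, and one such mode is missing at the saddle point; in the first reaction none breaks and none is missing. In the isoxazole C10-H10 breaks, and of the two zero-point steps the modes above 2,500 cm-1 give -0.2 in the first reaction and -5.0 kcal/mol in the second, 4.8 kcal/mol apart, the lower in the second reaction; all other modes together give -1.6 in the first and +2.1 kcal/mol in the second. Take your pair, a closure between two ring carbons beside a hydrogen shift: as in 79 of 100 pairs of this kind, the reaction with a hydrogen among the atoms whose bonds form or break has the lower zero-point step. In the second reaction the bond to hydrogen that is being broken has lost its stiff stretch at the saddle point: that motion has become the way over the barrier; half a quantum of a stretch near 3,000 cm-1, some 4 kcal/mol, is no longer there to be paid. Back to the imidazole and its closure between two ring carbons: the first reaction's zero-point step, -1.8 kcal/mol, lies between the first and the last tenth of the 5,257 reactions from one molecule with no hydrogen among the atoms whose bonds form or break: median -1.9, first and last tenth -3.3 and -0.8 kcal/mol. For the isoxazole, whose hydrogen goes from a ring carbon to an amino nitrogen, -2.9 kcal/mol is the second reaction's zero-point step; the 624 reactions from one molecule, where a hydrogen goes from carbon to nitrogen, have a median of -3.9, with the first tenth at -4.9 and the last at -3.1 kcal/mol: it lies above the last.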